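Student: In `CC(=O)[C:4]#[N+:3][N-:1]C.C[C:6](CC(F)(F)F)=[O:8]>>CC(=O)[C:4]1=[N:3][N:1](C)[C@@:6](C)(CC(F)(F)F)[O:8]1`, which bonds have to be made and broken, and how does the path run from one end to the other?

Tutor: Let us go slowly and start from the drawing. Two bonds have to be made: C4-O8 and N1-C6. No bond is drawn as breaking outright. C4-N3 drops from a triple to a double bond, and O8-C6 drops to a single bond, while N1-N3 is drawn as a single bond on both sides of the arrow.

Now place the groups. On the left, the chain runs C4, N3, N1: C4 carries the acetyl group, N3 holds the formal positive charge, and N1 holds the formal negative charge and a methyl group. In the partner, C6 is the carbonyl carbon, double-bonded to O8, and it carries a methyl group and a trifluoroethyl group. On the right the formal charges are gone, and C4, N3, N1, C6 and O8 make up a ring of five atoms. C6 now bears four different groups: O8, N1, the methyl group and the trifluoroethyl group.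

The step drawn here, read from left to right, is a 1,3-dipolar cycloaddition of a nitrile imine to a carbonyl group.

Two things stay open, and we can take them up along the path: where the transition state lies, and whether the two new bonds change together.

Numbers need a common footing. For all that comes, here the level is B3LYP-D3(BJ)/def2-SVP in the gas phase, energies are told in electronic energy and a barrier is measured from the complex of the two partners, save where something else is named. By bond order is meant the Wiberg bond order in the IAO basis, by charge the IAO charge.

Start with the pairs C4 with O8 and N1 with C6, the atoms that have to end up bonded. 4% of the way along the stretch of the path in which the bonds change, the electronic energy at B3LYP-D3(BJ)/def2-SVP in the gas phase lies 5.8 kcal/mol above the complex of the two partners; C4-O8 measures 2.58 Å (bond order 0.03), N1-C6 measures 2.46 Å (0.09).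

Where does the transition state lie? The transition state is reached at 46% of the stretch of the path in which the bonds change. Judged by how far the bond changes have come at the transition state, 27% on average (under 40% early, over 60% late), the transition state is early; the per cent of the stretch says where it lies on the way, which is another measure.

How high is that pass? The climb comes out as an 11.3 kcal/mol barrier in electronic energy above the complex of the two partners at B3LYP-D3(BJ)/def2-SVP in the gas phase. Beside it stands a 13.9 kcal/mol barrier in electronic energy above the complex of the two partners at ωB97M-V/def2-TZVP//B3LYP-D3(BJ)/def2-SVP in the gas phase.

The path has a single stage. Do C4-O8 and N1-C6 change together, or one after the other? Along the path N1-C6 and C4-O8 change together.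

Now look again at C4-O8 and N1-C6, past the transition state. 74% of the way along the stretch of the path in which the bonds change, the electronic energy at B3LYP-D3(BJ)/def2-SVP in the gas phase lies 0.4 kcal/mol below the complex of the two partners; C4-O8 measures 1.75 Å (bond order 0.64), N1-C6 measures 1.85 Å (0.64). The point at 74% of that stretch is not the path's end: its energy stands 36.1 kcal/mol above the minimum at the product end of the path. Over the whole step the calculation finds a -36.5 kcal/mol reaction energy in electronic energy between the minima at the two ends of the path at B3LYP-D3(BJ)/def2-SVP in the gas phase.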